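Take the drawing first: `F[C:3]([CH:7]=[CH2:2])=[CH2:6].O=C[C:5](F)=[CH2:8]>>O=C[C@@:5]1(F)[CH2:6][C:3](F)=[CH:7][CH2:2][CH2:8]1`. In the first molecule, C6 and C2 are the two methylene ends of a four-carbon chain. A fluorine stands on C3, right beside C6, and C7, between C3 and C2, carries one hydrogen. In the second molecule, C8 is a methylene end, and C5 carries both a fluorine and the formyl group. Of the four carbons that take on new bonds, C5 is the one with two groups on it; C6, C2 and C8 carry hydrogens alone. The new bonds are C2-C8 and C6-C5, and a six-membered ring closes. C3-C6, C2-C7 and C8-C5 each drop to a single bond, and C7-C3 rises to a double bond.

As drawn, from left to right, this step is a Diels-Alder reaction.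

The transition state in the calculation is exo, with the formyl group turned s-cis to the C8-C5 double bond. A chemist planning this step has plain questions. How high is the barrier, and counted from where? How far does that figure move with the method, and with a solvent around the molecules? Where does the step lead?

Unless the sentence names something else, read every energy as electronic energy at ωB97M-V/def2-TZVP on geometries from B3LYP-D3(BJ)/def2-SVP in the gas phase and every barrier as measured from the separated molecules. The calculation finds a barrier that comes to 19.0 kcal/mol in electronic energy above the separated molecules at ωB97M-V/def2-TZVP//B3LYP-D3(BJ)/def2-SVP in the gas phase.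

Two partners can also sit together as a complex, and that complex is a second starting point. The same saddle point then has a barrier that comes to 20.2 kcal/mol in electronic energy above the complex of the two partners at ωB97M-V/def2-TZVP//B3LYP-D3(BJ)/def2-SVP in the gas phase. With the method that made the geometries, counted from the complex of the two partners the barrier in electronic energy at B3LYP-D3(BJ)/def2-SVP in the gas phase is 2.7 kcal/mol higher than counted from the separated molecules. Keep basis-set superposition in mind: with a double-zeta basis, partners that sit close use each other's basis functions, so the complex and the saddle point both come out a few kcal/mol too low relative to the separated molecules.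

Now keep the geometries and change the method. The barrier in electronic energy above the separated molecules in the gas phase, always with the saddle point and the minima on both sides as optimised at B3LYP-D3(BJ)/def2-SVP, comes to 11.7 kcal/mol at B3LYP-D3(BJ)/def2-SVP, 9.8 kcal/mol at PBE0-D3(BJ)/def2-SVP, 16.1 kcal/mol at ωB97X-D/def2-SVP, 18.8 kcal/mol at ωB97X-D/def2-TZVP and 19.0 kcal/mol at ωB97M-V/def2-TZVP. What does each change do against the method behind the geometries? On the one side, in electronic energy in the gas phase, the change from B3LYP-D3(BJ)/def2-SVP to PBE0-D3(BJ)/def2-SVP//B3LYP-D3(BJ)/def2-SVP lowers the barrier, counted from the separated molecules, by 1.9 kcal/mol. On the other, in electronic energy in the gas phase, the change from B3LYP-D3(BJ)/def2-SVP to ωB97X-D/def2-SVP//B3LYP-D3(BJ)/def2-SVP raises the barrier, counted from the separated molecules, by 4.4 kcal/mol. The last comparison runs the same way: in electronic energy in the gas phase, the change from B3LYP-D3(BJ)/def2-SVP to ωB97X-D/def2-TZVP//B3LYP-D3(BJ)/def2-SVP raises the barrier, counted from the separated molecules, by 7.1 kcal/mol.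

Last come the surroundings: how far does a solvent continuum move the figure? At B3LYP-D3(BJ)/def2-SVP, in electronic energy, a conductor-like polarizable continuum model of toluene in place of the gas phase moves the barrier, counted from the separated molecules, by 0.5 kcal/mol: the two values count as about the same. Next, at B3LYP-D3(BJ)/def2-SVP, in electronic energy, the SMD (solvation model based on density) continuum model of toluene in place of the gas phase lowers the barrier, counted from the separated molecules, by 1.1 kcal/mol. Changing the solvent, at B3LYP-D3(BJ)/def2-SVP, in electronic energy, a conductor-like polarizable continuum model of acetonitrile in place of the gas phase moves the barrier, counted from the separated molecules, by 0.9 kcal/mol: the two values count as about the same. Then, at B3LYP-D3(BJ)/def2-SVP, in electronic energy, the SMD (solvation model based on density) continuum model of acetonitrile in place of the gas phase lowers the barrier, counted from the separated molecules, by 1.9 kcal/mol.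

That leaves the new ring itself. The step has a reaction energy of -48.1 kcal/mol in electronic energy between the minima at the two ends of the path at ωB97M-V/def2-TZVP//B3LYP-D3(BJ)/def2-SVP in the gas phase. It also has a reaction energy of -44.4 kcal/mol in electronic energy between the minima at the two ends of the path at B3LYP-D3(BJ)/def2-SVP in the gas phase.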